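Which bonds have to be made here, and which broken? Put the step in front of you: `FC(F)(F)[C:7]#[N+:8][S-:4].COC(=O)[C:1]#[C:5]C(F)(F)F>>COC(=O)[c:1]1[c:7](C(F)(F)F)[n:8][s:4][c:5]1C(F)(F)F`. The step drawn here, read from left to right, is a 1,3-dipolar cycloaddition of a nitrile sulfide to an alkyne.

Two bonds form, C7-C1 and S4-C5. And what is gone? No pair of atoms joined on the left comes apart on the right; what disappears from the drawing is two triple bonds. C7-N8 is a triple bond on the left and a ring bond on the right, and C1-C5 changes in the same way.

Now look at each molecule. What does the left-hand dipole consist of? It is a chain of three atoms, C7, N8 and S4. N8 bears a formal positive charge, S4 bears a formal negative charge and has N8 as its one partner, and C7 carries a trifluoromethyl group. Its partner is an alkyne whose two ends differ: C1 carries a methyl ester group through the carbonyl carbon, and C5 carries a trifluoromethyl group.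

Which end bonds to which? As drawn, the carbon of the dipole takes the ester-bearing end, and sulfur takes the end with the trifluoromethyl group. The product is a neutral five-membered isothiazole ring, with the atoms in the order C1, C7, N8, S4, C5. In it, the ester group on C1 stands between the two trifluoromethyl groups, on C7 and C5, while N8 and S4 carry no substituent.

Both levels are run on one set of geometries, from B3LYP-D3(BJ)/def2-SVP; each reaction energy is taken between the separate, relaxed molecules of the two sides; the comparison is of electronic energies in the gas phase. This step's reaction energy reads -84.0 kcal/mol at B3LYP/def2-SVP and -93.6 kcal/mol at B3LYP-D3(BJ)/def2-SVP: a shift of -9.6 kcal/mol. Among the 396 steps counted for this class, the median shift is -8.8 kcal/mol and eight of ten fall between -10.6 kcal/mol and -7.0 kcal/mol; this step is among those counted and lies inside that span. As to a further step of the class, its reaction energy at B3LYP/def2-SVP less 8.8 kcal/mol stands for the one at B3LYP-D3(BJ)/def2-SVP, allowing 1.8 kcal/mol, as far as that span reaches from the median; the margin tells how well the one level can stand in for the other in this class, not how accurate either is. This step by the rule: -84.0 kcal/mol less 8.8 kcal/mol comes to -92.8 kcal/mol, where B3LYP-D3(BJ)/def2-SVP gives -93.6 kcal/mol, a gap of 0.8 kcal/mol, inside the margin. B3LYP-D3(BJ)/def2-SVP puts this step's reaction energy too high: on the same geometries ωB97M-V/def2-TZVP gives -101.7 kcal/mol.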